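The bonds to account for in `C[C:2]1=[CH:8][C@H:5](Oc2ccccc2)[O:9]1>>C[C:2](/[CH:8]=[CH:5]/Oc1ccccc1)=[O:9]` are O9-C5, O9-C2, C8-C5 and C2-C8.

The step drawn here, read from left to right, is a four-electron ring opening of a 2H-oxete.

What is the reactant? It is a four-membered ring made of C2, C8, C5 and O9. The ring holds one double bond, between C2 and C8, and O9 is the ring oxygen, joined to both C2 and C5.

What does each ring carbon carry? C2 bears the methyl group and has no hydrogen. C8 bears one hydrogen. C5 is the stereocentre of the molecule: it bears one hydrogen and the phenoxy group, so two oxygens are attached to this carbon, O9 and the oxygen of the phenoxy group.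

Which bond is lost? O9-C5 breaks, and it is the one connection between atoms that is cut. The ring opens there. No two atoms that stood apart in the reactant become bonded, and the chain C2, C8, C5 stays in one piece.

What happens to the other three bonds? O9-C2 rises to a double bond. C8-C5 rises to a double bond. C2-C8 drops to a single bond.

What is new in the product? It is an open chain, a methyl ketone with O9 as its carbonyl oxygen. Its new C8-C5 double bond is drawn trans, with the carbonyl carbon C2 at one end and the phenoxy group at the other, and C5 is no longer a stereocentre.

Barriers from the reactant at its lowest located minimum, in electronic energy, in the gas phase, on geometries optimised at B3LYP-D3(BJ)/def2-SVP.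

Between M06-2X/def2-TZVP and ωB97M-V/def2-TZVP this step's barrier moves by -2.4 kcal/mol: from 18.5 kcal/mol to 16.1 kcal/mol. Its class, 206 steps computed alike, has a median of -2.7 kcal/mol for that change, with eight of ten from -3.1 kcal/mol to -2.3 kcal/mol: this step lies inside that span. Add the class's median to a barrier at M06-2X/def2-TZVP: in eight of ten or more of these steps the sum lay within 0.4 kcal/mol of the barrier at ωB97M-V/def2-TZVP; on a next step of the class allow for as much. For this step too the sum came within the allowance: 15.8 kcal/mol, 0.3 kcal/mol from its barrier at ωB97M-V/def2-TZVP.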